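Question: in `CCC(=O)[C:10]1=[C:6](C(=O)OC)[C:9](=[O:2])[C:3](=[O:4])[N:8]1C>>CCC(=O)/[C:10]([C:6](C(=O)OC)=[C:9]=[O:2])=[N:8]\C.[C-:3]#[O+:4]`, which bonds between the labelled atoms are broken and made, what stands on each side of the step, and what does the step come to? As drawn, from left to right, this step is a loss of carbon monoxide from a pyrrole-2,3-dione to an imidoylketene. N8-C3 and C3-C9 are the two bonds that break, and both belong to C3, which leaves the ring carrying O4. No bond forms between atoms that were apart in the reactant; what is new on the product side lies between atoms already joined. The reactant is a single ring of five atoms with two carbonyl groups on adjacent ring atoms and one carbon-carbon double bond. N8 bears a methyl group and is bonded to C10 and C3. C10 bears the propanoyl group and is double-bonded to C6. C6 bears the methyl ester group and is joined to C9. C9 carries O2 and is joined to C3, which carries O4. Two molecules stand on the product side. One is carbon monoxide, built from C3 and O4 alone, with a formal negative charge on C3 and a formal positive charge on O4. C3-O4 rises to a triple bond. The other is an open chain. N8-C10 rises to a double bond. C6-C10 drops to a single bond. C9-C6 rises to a double bond. In this product C9 has two double bonds, one to C6 and one to O2, and no other partner. C10 is the imine carbon, bonded to N8, C6 and the carbonyl carbon of the propanoyl group. The geometries come from B3LYP-D3(BJ)/def2-SVP and stay the same at both levels; a reaction energy is the difference between the separate, relaxed molecules of the two sides; electronic energies in the gas phase are used throughout. This step's reaction energy is 38.7 kcal/mol at B3LYP-D3(BJ)/def2-SVP and 27.9 kcal/mol at ωB97M-V/def2-TZVP, a shift of -10.8 kcal/mol. For this class (226 counted steps), the same change of level shifts the reaction energy by -10.5 kcal/mol in the median, by -11.2 kcal/mol to -9.6 kcal/mol in eight of ten; among those counted, this step lies inside that span. On a further step of the class, take 10.5 kcal/mol off the value at B3LYP-D3(BJ)/def2-SVP, and the result estimates its reaction energy at ωB97M-V/def2-TZVP, with a margin of 0.9 kcal/mol, that span's farthest reach from its median; it is the shift's spread that the margin measures: how near either level comes to the true value is another matter. This step by the rule: 38.7 kcal/mol less 10.5 kcal/mol comes to 28.2 kcal/mol; the calculation at ωB97M-V/def2-TZVP has 27.9 kcal/mol, a gap of 0.3 kcal/mol, inside the margin.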